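The ring in which the bonds change holds five atoms, and the reaction as drawn shows them: `O=C(C(F)(F)F)/[CH:5]=[S+:9]/[O-:6].CC(=O)OCC[C:1]#[CH:2]>>CC(=O)OCC[C:1]1=[CH:2][O:6][S:9][C@H:5]1C(=O)C(F)(F)F`. The sulfine `O=C(/[CH:5]=[S+:9]/[O-:6])C(F)(F)F` brings C5, S9 and O6, and the alkyne `[CH:2]#[C:1]CCOC(C)=O` brings C1 and C2. C5 carries a hydrogen and a carbonyl group with a trifluoromethyl group on it. C2 carries a hydrogen, and C1 carries a two-carbon chain that ends in an acetate ester group. These groups all stay outside the ring. As drawn, S9 bears a formal positive charge and O6 a formal negative charge.

As drawn, from left to right, this step is a 1,3-dipolar cycloaddition of a sulfine (a thiocarbonyl oxide) to an alkyne. This sulfine has two forms, and this step starts from the one with the larger group on carbon across from the oxygen; its barrier and reaction energy count from that form alone.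

The drawing tells which bonds have to change. Two bonds form, C5-C1 and O6-C2. C5-S9 drops to a single bond. C1-C2 is drawn triple in the alkyne and double in the product `CC(=O)OCC[C:1]1=[CH:2][O:6][S:9][C@H:5]1C(=O)C(F)(F)F`. S9 stays joined to O6, so the ring runs C1, C2, O6, S9, C5 and back to C1, with the formal charges gone and the ester chain on C1.

With the drawing read, the path can be followed from the reactant end. The level is B3LYP-D3(BJ)/def2-SVP in the gas phase, the energies are given in electronic energy and a barrier is counted from the complex of the two partners, unless something else is named. The bond orders are of Wiberg's kind, in the IAO basis. Along the path the bonds change in one stage.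

Where on the path does the transition state lie? The transition state is reached at 40% of the stretch of the path in which the bonds change. The atoms to look at there are the pairs in C5-C1 and O6-C2: 40% of the way along the stretch of the path in which the bonds change, the electronic energy at B3LYP-D3(BJ)/def2-SVP in the gas phase lies 22.4 kcal/mol above the complex of the two partners; C5-C1 measures 2.24 Å (bond order 0.34), O6-C2 measures 2.04 Å (0.37). In this structure the carbonyl group on C5 is s-cis, with its oxygen on the same side of its bond to C5 as the double bond C5-S9.

How high is this saddle point? The calculation finds a barrier that comes to 22.4 kcal/mol above the complex of the two partners, in electronic energy at B3LYP-D3(BJ)/def2-SVP in the gas phase. Beside it stands a barrier that comes to 31.0 kcal/mol above the complex of the two partners, in electronic energy at ωB97M-V/def2-TZVP//B3LYP-D3(BJ)/def2-SVP in the gas phase.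

Is the transition state early or late? At the transition state the two forming bonds stand, on average, at 34% of their change in bond order; under 40% counts as early and over 60% as late, so it is early; the per cent of the stretch measures something else, the place on the way.

Then come C5-C1 and O6-C2 once more: 75% of the way along the stretch of the path in which the bonds change, the electronic energy at B3LYP-D3(BJ)/def2-SVP in the gas phase lies 3.5 kcal/mol below the complex of the two partners; C5-C1 measures 1.89 Å (bond order 0.78), O6-C2 measures 1.64 Å (0.87).

From the point at 75% of that stretch the energy has 49.4 kcal/mol yet to fall to the minimum at the product end of the path. The whole path has a reaction energy of -52.9 kcal/mol between the minima at the two ends of the path, in electronic energy at B3LYP-D3(BJ)/def2-SVP in the gas phase. Oxidised sulfur needs a larger basis than def2-SVP. B3LYP-D3(BJ)/def2-SVP puts this step's reaction energy too low: on the same geometries ωB97M-V/def2-TZVP gives -45.4 kcal/mol.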